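The question is which bonds change in the step `COC(=O)[C@:9]12C[C@H](c3ccoc3)[C@H:7]([CH:6]=[CH:1]1)[O:3][C:5]2=O>>COC(=O)[C:9]1=[CH:1][CH:6]=[CH:7][C@@H](c2ccoc2)C1.O=[C:5]=[O:3]`, in what sequence, and how high its barrier stands. C9 is a quaternary ring carbon: it carries the ester group, the lactone carbonyl carbon C5, the alkene carbon C1 and a methylene carbon. C7 carries the lactone oxygen O3 and the alkene carbon C6, and the ring carbon next to C7 bears the furan ring. C5 and O3 thus form a bridge between C9 and C7 across the six-membered carbocycle. C9-C5 breaks and C7-O3 breaks. The fragment that leaves is `O=C=O`, and the ring that remains is the diene `COC(=O)[C:9]1=[CH:1][CH:6]=[CH:7][C@@H](c2ccoc2)C1`. C9-C1 rises to a double bond, C6-C7 rises to a double bond, C5-O3 rises to a double bond, and C1-C6 drops to a single bond.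

The step drawn here, read from left to right, is a retro-Diels-Alder loss of carbon dioxide from the bicyclic adduct of a 2-pyrone and an alkene.

From the structures one would expect a single transition state in which both bonds lengthen, though unequally. The forecaster reasoned that C7-O3 would be the weaker and more polar of the two. It argued that the alkene next to C7 should stabilise the allylic character developing there. Breaking C9-C5, a bond to a carbonyl carbon, should require more stretching before it yields. C7-O3 would therefore run ahead, and C9-C5 would follow within the same stage. The forecaster assumed that the step would need heating, which would fix its estimate of the barrier. A strongly downhill step should pull the transition state toward the reactant side, but the forecaster judged that stretching two bonds would keep it near the middle.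

Energies are given in electronic energy at B3LYP-D3(BJ)/def2-SVP in the gas phase, unless something else is named, and a barrier is counted from the minimum at the reactant end of the path. Here by bond order is meant the Wiberg bond order in the IAO basis.

C7-O3 and C9-C5 are the bonds to watch, and at 25% of the stretch of the path in which the bonds change the electronic energy at B3LYP-D3(BJ)/def2-SVP in the gas phase is 20.4 kcal/mol above the minimum at the reactant end of the path, with C9-C5 at 1.62 Å (bond order 0.82), C7-O3 at 1.89 Å (0.62).

Where does the transition state lie? The transition state lies at 50% of the stretch of the path in which the bonds change. The blind forecast that the transition state would be central holds: judged by how far the bond changes have come at the transition state, 54% on average (under 40% early, over 60% late), the transition state is central; the per cent of the stretch says where it lies on the way, which is another measure.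

Do C7-O3 and C9-C5 change together or one after the other? C7-O3 reaches half of its change at 38% of the stretch of the path in which the bonds change, and C9-C5 reaches half of its change at 56% of that stretch. On the sequence, the blind forecast that C7-O3 would change before C9-C5 along the path holds: along the path C7-O3 changes before C9-C5. The forecast that the path would run in one stage holds: the path runs in one stage.

How high is the barrier? The calculation gives a 36.0 kcal/mol barrier in electronic energy above the minimum at the reactant end of the path at ωB97M-V/def2-TZVP//B3LYP-D3(BJ)/def2-SVP in the gas phase. The path's own profile has a 28.9 kcal/mol barrier in electronic energy above the minimum at the reactant end of the path at B3LYP-D3(BJ)/def2-SVP in the gas phase. The blind forecast of 30.0 kcal/mol for the barrier in electronic energy above the minimum at the reactant end of the path at B3LYP-D3(BJ)/def2-SVP in the gas phase came out 1.1 kcal/mol too high, which counts as a hit.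

Then C9-C5 and C7-O3 are the bonds to watch, and at 97% of the stretch of the path in which the bonds change the electronic energy at B3LYP-D3(BJ)/def2-SVP in the gas phase is 8.4 kcal/mol above the minimum at the reactant end of the path, with C9-C5 at 2.39 Å (bond order 0.08), C7-O3 at 2.41 Å (0.03).

The point at 97% of that stretch is not the path's end: its energy stands 22.6 kcal/mol above the minimum at the product end of the path. The step has a reaction energy in electronic energy between the minima at the two ends of the path at B3LYP-D3(BJ)/def2-SVP in the gas phase that comes to -14.2 kcal/mol.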